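The ring of `C[C:3]1=[C:9](c2ccccc2F)[CH2:11][CH:8]=[CH:7][CH2:4]1` is a six-membered carbocycle with two drawn double bonds and two methylene carbons. A methyl group sits on C3. A fluorophenyl group, with its fluorine on the carbon next to the point of attachment, sits on C9, and C3 and C9 are the two ends of one double bond. Each of these substituted atoms has a methylene neighbour: C4 stands beside C3, and C11 beside C9. The other double bond joins C7 and C8, which lie between C4 and C11, so two ring atoms separate C4 from C11 either way round the ring. The methyl and fluorophenyl groups thus stand on the neighbours of the carbons that carry the reacting hydrogens, H4 on C4 and H11 on C11.

The labelled reaction is `C[C:3]1=[C:9](c2ccccc2F)[CH2:11][CH:8]=[CH:7][CH2:4]1>>C[c:3]1[c:9](-c2ccccc2F)[cH:11][cH:8][cH:7][cH:4]1.[H][H]`. As drawn, from left to right, this step is a loss of dihydrogen from a cyclohexa-1,4-diene to an arene. Two bonds break, H11-C11 and C4-H4, and one forms, H11-H4. On the right the ring is drawn as a benzene ring that keeps both substituents, and the second product is dihydrogen.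

The drawing settles which of these bonds are made and lost. It leaves open how high the path climbs, where along it the transition state stands, and how the loss of H11 from C11 relates to the loss of H4 from C4.

Two conventions apply from here on. The level is B3LYP-D3(BJ)/def2-SVP in the gas phase and the energies are given in electronic energy, unless something else is named; a barrier is counted from the minimum at the reactant end of the path. The bond orders are of Wiberg's kind, in the IAO basis.

Consider H11 and H4 as they stand between C11 and C4. At 26% of the stretch of the path in which the bonds change the electronic energy at B3LYP-D3(BJ)/def2-SVP in the gas phase is 42.9 kcal/mol above the minimum at the reactant end of the path, with H11-H4 at 1.17 Å (bond order 0.26), H11-C11 at 1.39 Å (0.62), C4-H4 at 1.40 Å (0.61).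

Where does the transition state lie? The transition state lies at 36% of the stretch of the path in which the bonds change. Judged by how far the bond changes have come, the transition state is central.

How high does it stand? The calculation finds a barrier of 45.7 kcal/mol in electronic energy above the minimum at the reactant end of the path at B3LYP-D3(BJ)/def2-SVP in the gas phase. Beside it stands a barrier of 49.7 kcal/mol in electronic energy above the minimum at the reactant end of the path at ωB97M-V/def2-TZVP//B3LYP-D3(BJ)/def2-SVP in the gas phase.

Do the two breaking bonds, C4-H4 and H11-C11, change one after the other or together? Along the path C4-H4 and H11-C11 change together. And how far has each come at the transition state? C4-H4 and H11-C11 are about equally far along at the transition state.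

Then attention stays on C11, C4 and the pair H11 and H4. At 96% of the stretch of the path in which the bonds change the electronic energy at B3LYP-D3(BJ)/def2-SVP in the gas phase is 22.4 kcal/mol above the minimum at the reactant end of the path, with H11-H4 at 0.77 Å (bond order 0.93), H11-C11 at 2.09 Å (0.05), C4-H4 at 2.10 Å (0.05).

At 96% of that stretch the path is not yet at its end: the energy there lies 24.3 kcal/mol above the minimum at the product end of the path. The step has a reaction energy in electronic energy between the minima at the two ends of the path at B3LYP-D3(BJ)/def2-SVP in the gas phase that comes to -1.9 kcal/mol.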